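`C[SiH2:7][CH2:3]/[CH:5]=[CH:6]/c1ccc(F)cc1>>C[SiH2:7][C@H:6](c1ccc(F)cc1)[CH:5]=[CH2:3]` and `COC(OC)/[CH:6]=[CH:5]/[CH2:3][SiH2:7]C>>COC(OC)[C@@H:6]([CH:5]=[CH2:3])[SiH2:7]C`.

The two reactions shown share their class: either one, taken from left to right as drawn, is a 1,3-silyl shift of an allylsilane.

The single change between the two reactions is the group on C6: the 4-fluorophenyl member has a para-fluorinated benzene ring there, the dimethoxymethyl member a carbon bearing two methoxy groups and one hydrogen. On the left-hand side of each reaction stands an open-chain silane: Si7 carries a methyl group and two hydrogens and is bonded to the methylene carbon C3, C3 is bonded to C5, and C5 and C6 share a trans double bond. On the right-hand side stands an isomeric silane with a terminal vinyl group. The right-hand side has the Si7-C6 bond, which the left-hand side lacks, and the Si7-C3 bond is gone. C3-C5 rises to a double bond and C5-C6 drops to a single bond. C6 becomes a stereocentre, its four substituents being Si7, C5, a hydrogen and the changed group, and each product is drawn with one configuration. On both sides of both reactions the changed group is attached directly to C6, an atom whose bonds change: an alkene carbon on the left, the carbon bearing silicon on the right.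

Two reaction energies within 1.0 kcal/mol of each other are too close to call; otherwise the more negative one is named as the lower; the reaction energies compared are electronic ones, for the gas phase; structures are not part of the comparison: reactants and products are those optimised at B3LYP-D3(BJ)/def2-SVP for both levels; one definition serves both members: right-hand side less left-hand side, taken between the reactant and the product, each at its lowest located minimum.

At B3LYP-D3(BJ)/def2-SVP the reaction energy of the 4-fluorophenyl member is 6.2 kcal/mol and that of the dimethoxymethyl member 0.2 kcal/mol: the dimethoxymethyl member is lower in reaction energy by 6.0 kcal/mol.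

The 4-fluorophenyl member has a reaction energy of 4.2 kcal/mol at ωB97M-V/def2-TZVP, the dimethoxymethyl member one of 0.2 kcal/mol: the dimethoxymethyl member is lower in reaction energy by 4.0 kcal/mol.

The difference, the dimethoxymethyl member's reaction energy less the 4-fluorophenyl member's, is itself a reaction energy: that of a formal exchange, the dimethoxymethyl member's reaction run forwards and the 4-fluorophenyl member's run backwards.

Between B3LYP-D3(BJ)/def2-SVP and ωB97M-V/def2-TZVP the shifts in reaction energy are -2.0 kcal/mol for the 4-fluorophenyl member, 0.0 kcal/mol for the dimethoxymethyl member; the difference was -6.0 kcal/mol and becomes -4.0 kcal/mol: a change of 2.0 kcal/mol.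

For this class the count runs over 245 pairs, which draw on 186 reactions: the median sizes are 0.8 kcal/mol for the shift of a reaction energy and 0.6 kcal/mol for the change of a difference; in eight pairs out of ten the change stays at 1.6 kcal/mol or less; a lower member is named at B3LYP-D3(BJ)/def2-SVP in 137 pairs; at ωB97M-V/def2-TZVP that member stays lower in 94, gives way in none, and the call is too close in 43; this pair was itself counted.

Looking ahead to the next pair of this class, take the difference at ωB97M-V/def2-TZVP to be its value at B3LYP-D3(BJ)/def2-SVP: within 1.6 kcal/mol of that value eight times out of ten; in 94 of the 137 ranked pairs the lower member stays the same; single reaction energies are shifted more, but less than twice as much: 0.8 kcal/mol against 0.6 kcal/mol in the median; the accuracy of either level is not what these counts test.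

This pair: a change of 2.0 kcal/mol in the difference, outside the 1.6 kcal/mol that covers eight pairs in ten; the ranking is the same both times: the dimethoxymethyl member lies lower at B3LYP-D3(BJ)/def2-SVP and at ωB97M-V/def2-TZVP.

How often such an estimate holds was counted on some computed cases of the class; for further cases it may hold less often.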